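Bonds to make and break, read straight off `C[C:4](C)=[S+:1][O-:3].CC[C:5]#[C:2]C(=O)OC>>CC[C:5]1=[C:2](C(=O)OC)[C:4](C)(C)[S:1][O:3]1`: C4-C2 and O3-C5 are the two new ones, and nothing is cut outright. The step drawn here, read from left to right, is a 1,3-dipolar cycloaddition of a sulfine (a thiocarbonyl oxide) to an alkyne.

Start with the sulfine `C[C:4](C)=[S+:1][O-:3]`. Its reacting chain runs C4, S1, O3. C4 carries two methyl groups and is double-bonded to S1. S1 has the formal positive charge, and O3, a terminal oxygen, has the formal negative one. The partner is the alkyne `CC[C:5]#[C:2]C(=O)OC`, with C2 and C5 as its triple-bonded carbons. C2 carries the methyl ester group and C5 an ethyl group, so neither alkyne carbon has a hydrogen on it.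

The pairing as drawn puts C4 on C2, the ester-bearing carbon, and O3 on C5, the ethyl-bearing one. So the two ends of the sulfine chain go to the two alkyne carbons, and S1 in the middle gets no new partner. C4-S1 drops to a single bond. C2-C5 drops to a double bond. The sulfur-oxygen link is drawn single on both sides of the arrow. The methyl groups, the ethyl group and the ester group appear in no bond change.

The product `CC[C:5]1=[C:2](C(=O)OC)[C:4](C)(C)[S:1][O:3]1` has one new ring, closed through C5, C2, C4, S1 and O3, and its drawing carries no formal charges. C4 now bears two methyl groups, S1 and C2, while C5 bears the ethyl group and O3, and C2 the ester group.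

Geometries from B3LYP-D3(BJ)/def2-SVP; on them electronic energies in the gas phase, barriers from the separated molecules. Between B3LYP-D3(BJ)/def2-SVP and ωB97M-V/def2-TZVP this step's barrier moves by +10.3 kcal/mol: from 6.9 kcal/mol to 17.2 kcal/mol. Eight of ten of the 511 steps of its class computed alike show a move between +9.5 kcal/mol and +11.7 kcal/mol, with a median of +10.6 kcal/mol: this step lies inside that span. A next step of this class computed alike: its barrier at B3LYP-D3(BJ)/def2-SVP plus the class's median, give or take 1.1 kcal/mol, is what to expect at ωB97M-V/def2-TZVP: it held in eight of ten or more of these steps. For this step too the sum came within the allowance: 17.5 kcal/mol, 0.3 kcal/mol from its barrier at ωB97M-V/def2-TZVP.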